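In `[C@@H](C(N(C[CH:9]=[CH2:3])c1[c:7]c(ccc1Cl)C1(COC1)CC(=O)O)=O)(c1ccc(cc1)Cl)[C@@H](C)C(F)(F)F>>O=C(N1c2c(Cl)ccc(C3(COC3)CC(O)=O)[c:7]2[CH2:3][CH:9]C1)[C@H](c1ccc(cc1)Cl)[C@H](C(F)(F)F)C`, one bond has to be made, C3-C7, and none has to be broken; C3-C9 becomes single. The step is an attack of an aryl radical on an allyl group that makes a six-membered ring. In the reactant, C7 carries the unpaired electron and bears no hydrogen. Its neighbours in the benzene ring are the carbon bearing the amide nitrogen and the carbon bearing the four-membered oxygen ring with its carboxylic acid side chain. C3 is the terminal methylene of the allyl group, and C9 joins it to the methylene on nitrogen. In the product, the unpaired electron stands on C9, and the amide nitrogen belongs to the new ring. How far apart are C3 and C7 in the transition state, and how much of the double bond between C3 and C9 remains there? The reactant has a C3-C9 distance of 1.32 Å at the reactant end of the path. The transition state shows C3-C7 measuring 2.31 Å at the transition state and a C3-C9 distance of 1.35 Å at the saddle. The product has C3-C7 of length 1.52 Å at the path's product end and a C3-C9 distance of 1.50 Å at the path's end. How high does the barrier lie, and where does the step end? For the energies, counting starts at the minimum at the start of the path, in gas-phase free energy (298 K, 1 atm, low modes after Grimme). Coordinates and energies stem from OrbMol v2, which is a neural network potential. The closure of the ring faces a barrier that comes to 4.8 kcal/mol. The step as drawn carries a reaction energy that comes to -31.5 kcal/mol between the path's two minima. The barrier comes from a single starting conformer. The potential aims to copy ωB97M-V in def2-TZVPD.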